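Look at the reaction as drawn, `CC[C:1](=[C:3]=[O:4])[C:8](C)=[O:5].C1C[C:9](=[O:7])C1>>CC[C:1]1=[C:8](C)[O:5][C:9]2(CCC2)[O:7][C:3]1=[O:4]`, and ask what sits on the reacting atoms. C1 carries an ethyl group and stands between the ketene carbon C3 and the acyl carbon C8. C8 carries a methyl group and the carbonyl oxygen O5. The partner is a ketone built on a four-membered ring. Its carbonyl carbon is C9 and its oxygen is O7.

Which bonds change? O5-C9 and C3-O7 form. O5-C8, C1-C3 and C9-O7 each drop to a single bond, and C8-C1 rises to a double bond. The product holds a six-membered ring that shares one carbon with the four-membered ring. The step drawn here, read from left to right, is a [4+2] cycloaddition of an alpha-oxoketene with a carbonyl compound to a 1,3-dioxin-4-one.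

What would you expect from the structures alone? The forecaster reasoned that C3 should be strongly electrophilic. It expected O7 to attack there readily. The forecaster thought that O5 would be nucleophilic enough to bond to C9. It concluded that the barrier should lie below that of an ordinary all-carbon cycloaddition. For the overall energy, the forecaster argued that two new sigma bonds would more than repay the two pi bonds given up. It expected lost conjugation in the ketene partner to offset part of that gain.

Now for the calculation: what follows is electronic energy at ωB97M-V/def2-TZVP on geometries from B3LYP-D3(BJ)/def2-SVP in the gas phase wherever nothing else is named, with each barrier counted from the separated molecules. The calculation gives a barrier of 6.2 kcal/mol in electronic energy above the separated molecules at ωB97M-V/def2-TZVP//B3LYP-D3(BJ)/def2-SVP in the gas phase. The blind forecast of 17.0 kcal/mol for the barrier in electronic energy above the separated molecules at ωB97M-V/def2-TZVP//B3LYP-D3(BJ)/def2-SVP in the gas phase lies 10.8 kcal/mol over the calculated value.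

Is that the only number you could quote for this saddle point? Zero-point energy is the vibrational energy that a molecule keeps even at absolute zero. With that term you get a barrier of 8.2 kcal/mol in electronic energy with zero-point energy above the separated molecules at ωB97M-V/def2-TZVP//B3LYP-D3(BJ)/def2-SVP in the gas phase. Enthalpy comes next, with a barrier of 7.2 kcal/mol in enthalpy above the separated molecules at ωB97M-V/def2-TZVP//B3LYP-D3(BJ)/def2-SVP in the gas phase. Then you reach a barrier of 22.6 kcal/mol in free energy (harmonic, 1 atm) above the separated molecules at ωB97M-V/def2-TZVP//B3LYP-D3(BJ)/def2-SVP in the gas phase. Change the treatment of the low modes and you have a barrier of 22.2 kcal/mol in free energy (low modes after Grimme, 1 atm) above the separated molecules at ωB97M-V/def2-TZVP//B3LYP-D3(BJ)/def2-SVP in the gas phase. The standard state is the remaining choice. The harmonic treatment then brings a barrier of 20.7 kcal/mol in free energy (harmonic, 1 M) above the separated molecules at ωB97M-V/def2-TZVP//B3LYP-D3(BJ)/def2-SVP in the gas phase. The treatment of the low modes brings a barrier of 20.3 kcal/mol in free energy (low modes after Grimme, 1 M) above the separated molecules at ωB97M-V/def2-TZVP//B3LYP-D3(BJ)/def2-SVP in the gas phase.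

Where does the step lead? Here you find a reaction energy in electronic energy between the minima at the two ends of the path at B3LYP-D3(BJ)/def2-SVP in the gas phase that comes to -22.7 kcal/mol. Next stands a reaction energy in electronic energy between the minima at the two ends of the path at ωB97M-V/def2-TZVP//B3LYP-D3(BJ)/def2-SVP in the gas phase that comes to -24.1 kcal/mol. Then comes a reaction energy in electronic energy between the separate, relaxed molecules of the two sides at ωB97M-V/def2-TZVP//B3LYP-D3(BJ)/def2-SVP in the gas phase that comes to -30.2 kcal/mol. On that closing quantity, the blind forecast of -23.0 kcal/mol for the reaction energy in electronic energy between the separate, relaxed molecules of the two sides at ωB97M-V/def2-TZVP//B3LYP-D3(BJ)/def2-SVP in the gas phase lies 7.2 kcal/mol over the calculated value.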